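Start with what sits on the reacting atoms, drawn here with their labels: `CC(C)[C:1]#[N+:4][N-:6][C:8](c1ccccc1)=[O:5]>>CC(C)[c:1]1[n:4][n:6][c:8](-c2ccccc2)[o:5]1`. What do you see at the two ends of the chain? C1 carries an isopropyl group, and C8 carries a phenyl ring. The step drawn here, read from left to right, is a ring closure of an N-acyl nitrile imine to a 1,3,4-oxadiazole.

Now read the reactant from one end to the other. C1 is joined to N4 by a triple bond, and N4 bears a formal positive charge. Next to it stands N6, which bears a formal negative charge and is joined to C8 by a single bond. C8 is the carbon of a carbonyl group, and O5 is its oxygen. You can trace an open chain, C1, N4, N6, C8, O5, with a carbon at one end and an oxygen at the other.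

Which bond is new? Look at those two ends: C1-O5 forms, and that closes the ring. No bond breaks, and no atom leaves, so reactant and product are isomers.

What becomes of the bonds already there? Write the product with localised bonds and you can follow each one. C8-O5, a double bond on the left, drops to a single bond. N6-C8, a single bond on the left, rises to a double bond. C1-N4, a triple bond on the left, stands as a double bond of the ring.

The new ring has five members and carries no formal charges. C1 now bears O5 beside its isopropyl group, and C8 keeps its phenyl ring.

Counted from the reactant at its lowest located minimum: electronic energies, gas phase, geometries from B3LYP-D3(BJ)/def2-SVP throughout. This step's barrier is 7.6 kcal/mol at M06-2X/def2-TZVP and 4.6 kcal/mol at ωB97M-V/def2-TZVP: it moves by -3.0 kcal/mol. Of its class 44 steps are computed alike: for them that move has a median of -3.3 kcal/mol, and eight of ten lie between -3.6 kcal/mol and -3.2 kcal/mol: this step lies over the upper end of that span. The barrier at M06-2X/def2-TZVP with the class's median added came within 0.3 kcal/mol of the barrier at ωB97M-V/def2-TZVP in eight of ten or more of these steps: allow for as much on a next step of the class. For this step the sum is 4.3 kcal/mol and the barrier at ωB97M-V/def2-TZVP 4.6 kcal/mol: 0.3 kcal/mol apart, within the allowance.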